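How far along its path does the saddle point of this step lie, and where does it stand among steps of its own class?

Begin with the ring of atoms in which the bonds change, and take its members from the reaction as drawn: `N#Cc1ccc(/[CH:2]=[CH:5]/[O:4][CH2:7][CH:3]=[CH2:6])cc1>>N#Cc1ccc([C@H:2]([CH2:6][CH:3]=[CH2:7])[CH:5]=[O:4])cc1`. As drawn, from left to right, this step is a Claisen-type [3,3]-sigmatropic rearrangement of an allyl vinyl or allyl aryl ether, sulfide or amine. At the saddle point the reacting atoms form a ring of six atoms, and that ring has the shape of a boat. Going round it, you meet C2, C5, O4, C7, C3 and C6, and then C2 again.

Now find those atoms in the reactant, where they lie along an open chain. C2 is double-bonded to C5, C5 is joined to the ether oxygen O4, O4 is joined to the methylene carbon C7, C7 is joined to C3, and C3 is double-bonded to the terminal methylene carbon C6. The two ends of this chain are C2 and C6, and the reactant has no bond between them. That is the place for the new bond: C2-C6 forms. In the same step, O4-C7 breaks.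

The other four bonds of the ring stay in place and change their order. C5-O4 rises to a double bond, and C7-C3 rises to a double bond. C2-C5 drops to a single bond, and C3-C6 drops to a single bond. The product is therefore an aldehyde, with C5 and O4 as its carbonyl group. Its allyl group was bound through C7 in the reactant and is bound through C6 in the product, and C7 is now the terminal methylene carbon of a new carbon-carbon double bond.

Next, look at what the reacting atoms carry. C2 bears a benzene ring, and that ring has a cyano group para to C2. In the reactant, C2 and C5 each bear one hydrogen, and the double bond between them is drawn trans, with the benzene ring on C2 and O4 on C5. The allyl part is unsubstituted: C7 and C6 each bear two hydrogens, and C3 bears one. In the product, C2 is a stereocentre, drawn as one configuration, and it bears a hydrogen, the benzene ring, the aldehyde carbon C5 and the methylene carbon C6.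

At B3LYP-D3(BJ)/def2-SVP in the gas phase: electronic energies, counted from the minimum at the reactant end of the path; a bond's progress is the share made of its change in Wiberg bond order between the path's two ends. This step's barrier is 29.9 kcal/mol and its reaction energy -10.7 kcal/mol. The saddle point in numbers: C2-C6 2.46 Å (bond order 0.25) and O4-C7 2.03 Å (bond order 0.35). 44%: so far, on the mean, the two forming and breaking bonds have come at the saddle point; over 2,117 steps of the class, computed alike, the median is 44%, and the middle eight tenths run from 37% to 54%: this step lies inside that span. These steps split at their median reaction energy, -16.3 kcal/mol: the more downhill half has its saddle points at a median of 41%, the other half at 46%: in this class the bonds have come less far at the saddle points of the more downhill steps; this step is of the less downhill half. Three classes computed alike, in the order of their median reaction energies, each with that median and with the median of how far the bonds have come at its saddle points: 78 steps of the kind a Diels-Alder reaction with an alkyne as the dienophile: -54.9 kcal/mol, 29%; this step's own class, 2,117 steps: -16.3 kcal/mol, 44%; 34 steps of the kind a Nazarov cyclisation: -2.8 kcal/mol, 45%.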